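Which bonds change in `CC(=O)[C:9]1=[CH:6][CH2:4][CH2:1][CH:11]=[C:12]1C.N#C/[CH:2]=[CH:13]/C#N>>CC(=O)[c:9]1[cH:6][cH:4][cH:1][cH:11][c:12]1C.N#C[CH2:2][CH2:13]C#N`, and what becomes of its barrier?

Two bonds have to form, H4-C2 and H1-C13, and two have to break, H4-C4 and C1-H1. As drawn, from left to right, this step is a transfer of two hydrogens from a dihydroarene to an alkene, drawn as one step. The dihydroarene `CC(=O)[C:9]1=[CH:6][CH2:4][CH2:1][CH:11]=[C:12]1C` is a six-membered ring of C9, C6, C4, C1, C11 and C12. Two double bonds are drawn in it, one between C9 and C6, the other between C11 and C12, and these two bonds are linked through the ring bond from C9 to C12. C9 bears an acetyl group and C12 a methyl group. C6 and C11 each bear one hydrogen. The two methylene carbons C4 and C1 are ring neighbours: C4 is joined to C6, C1 to C11, and H4 on C4 and H1 on C1 are one hydrogen from each. The alkene `N#C/[CH:2]=[CH:13]/C#N` has its double bond between C2 and C13, drawn trans. Each of these carbons bears one hydrogen and one cyano group. New in `CC(=O)[c:9]1[cH:6][cH:4][cH:1][cH:11][c:12]1C` is a benzene ring. C4 and C1 each bear one hydrogen there, and C4-C1 gains double-bond character. New in `N#C[CH2:2][CH2:13]C#N` is a saturated carbon chain. C2-C13 drops to a single bond, and C2 and C13 each bear two hydrogens and a cyano group.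

B3LYP-D3(BJ)/def2-SVP, gas phase, for energies, geometries and harmonic frequencies alike; in this class two molecules meet at the saddle point, and both barriers count from the separated molecules. At absolute zero the vibrations still hold energy, the zero-point energy; its change up to the saddle point corrects the electronic barrier. This step's barrier goes from 19.6 kcal/mol in electronic energy to 16.6 kcal/mol with zero-point energy: by -3.0 kcal/mol. 50 steps of the class are counted: their median correction is -3.1 kcal/mol, and four of five run from -3.6 kcal/mol to -2.4 kcal/mol; this step's correction lies inside that range. On a further step of the class take 3.1 kcal/mol off the electronic barrier and keep a margin of 0.7 kcal/mol: that held in at least four of five counted steps. What the median correction gives here, 16.5 kcal/mol, misses the computed 16.6 kcal/mol by 0.1 kcal/mol: inside the margin. With the geometries unchanged, a better level, ωB97M-V/def2-TZVP, gives this step an electronic barrier of 31.0 kcal/mol.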